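`C[C:3]1=[C:6](Br)[CH2:9][C:4](=O)[O:8][CH2:7]1`

C9-C4 and C7-O8 are the bonds to deal with in `C[C:3]1=[C:6](Br)[CH2:9][C:4](=O)[O:8][CH2:7]1>>C[C:3]([C:6](Br)=[CH2:9])=[CH2:7].O=[C:4]=[O:8]`: both break, and nothing new joins atoms that started apart. The reactant is one six-membered ring holding an ester group and one carbon-carbon double bond. Inside it, C4 is the carbonyl carbon, bonded to the ring oxygen O8 and to the methylene carbon C9, and O8 carries the methylene carbon C7. C3 and C6 are the two ends of the ring double bond. C3 bears a methyl group and is bonded to C7; C6 bears the bromine and is bonded to C9. Two molecules come out. C4 leaves with both its oxygens as carbon dioxide, and O8-C4 rises to a double bond. The other molecule is an open-chain diene: C9-C6 and C3-C7 rise to double bonds, which puts a methylene end at C9 and at C7, and C6-C3 drops to a single bond.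

This reaction's class has a card (a summary in numbers, counted over reactions of one class), which rests on 45 reactions of our own computing; each is, as drawn, a retro-hetero-Diels-Alder loss of carbon dioxide from a 3,6-dihydro-2-pyranone to a diene; these reactions all start from a 3,6-dihydro-2-pyranone with groups at positions 4 and 5, neither of them an aryl or hetaryl group; they have 9 to 12 non-hydrogen atoms in all. The level is ωB97M-V/def2-TZVP//B3LYP-D3(BJ)/def2-SVP in the gas phase, the energies are electronic, and a barrier counts from the minimum at the reactant end of the path. From 36.4 kcal/mol to 50.5 kcal/mol run the middle eight tenths of the card's barriers; the median of all is 45.3 kcal/mol. As an estimate for a member left out, the median of the others has a mean absolute error of 3.3 kcal/mol; for 58% of the members it lies within two kcal/mol. For this reaction the estimate, the median of the other members, is 45.3 kcal/mol. The barrier that the calculation finds for this reaction is 46.9 kcal/mol. This barrier lies inside the span in which eight of ten of the card's barriers lie. The estimate came out 1.6 kcal/mol too low, a miss smaller than the card's mean error of 3.3 kcal/mol. At the saddle point, eight of ten of the card's reactions show C9-C4 at 1.69 Å to 1.80 Å; estimate 1.75 Å, calculation 1.76 Å; eight of ten of the card's reactions show C7-O8 at 2.14 Å to 2.22 Å; estimate 2.18 Å, calculation 2.20 Å.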